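The question is which bonds change in `CS[C@]1(C)C[C@H:6]2[C:2](=O)[O:4][C@@H:7]1[CH:3]=[CH:8]2>>O=[C:2]=[O:4].CS[C@]1(C)C[CH:6]=[CH:8][CH:3]=[CH:7]1`, and what barrier does this step carry? As drawn, from left to right, this step is a retro-Diels-Alder loss of carbon dioxide from the bicyclic adduct of a 2-pyrone and an alkene. C6 carries one hydrogen and is bonded to the lactone carbonyl carbon C2, to the alkene carbon C8 and to a ring methylene group. C7 carries one hydrogen and is bonded to the ring oxygen O4, to the alkene carbon C3 and to a quaternary carbon that bears a methyl group and a methylthio group. C6 and C7 are the two bridgeheads of the bicycle, joined by three bridges of two atoms each: C2 with O4, C8 with C3, and the methylene group with the quaternary carbon. Two bonds break, C6-C2 and C7-O4, and the bridge of C2 and O4 leaves as carbon dioxide, in which O4-C2 rises to a double bond. The other product is a six-membered ring, a cyclohexadiene: C6-C8 rises to a double bond, C3-C7 rises to a double bond, and C8-C3 drops to a single bond. On geometries from B3LYP-D3(BJ)/def2-SVP throughout: electronic energies in the gas phase, with barriers from the reactant at its lowest located minimum. The barrier of this step: 29.2 kcal/mol at B3LYP/def2-SVP; 28.4 kcal/mol at B3LYP-D3(BJ)/def2-SVP; the move, -0.8 kcal/mol. Over 244 steps of the class, computed alike, that change has a median of -0.3 kcal/mol; its middle eight tenths run from -0.7 kcal/mol to +0.2 kcal/mol: this step lies under the lower end of that span. The class's median move is small, -0.3 kcal/mol, so it is the allowance that counts; the barrier at B3LYP-D3(BJ)/def2-SVP of a next step computed alike is estimated by its barrier at B3LYP/def2-SVP with the class's median added, give or take 0.5 kcal/mol: of the steps counted, eight of ten or more bear that out. With nothing added this step's barriers at B3LYP/def2-SVP and at B3LYP-D3(BJ)/def2-SVP lie 0.8 kcal/mol apart; the class's median added gives a sum of 28.9 kcal/mol, 0.5 kcal/mol away: within the allowance; that allowance is the span's longer side from the median: a step can lie beyond the end nearer the median and within the allowance. This step is not among the 244 steps counted. On the same geometries the more reliable ωB97M-V/def2-TZVP gives this step a barrier of 36.2 kcal/mol.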